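What can be read off the drawing of `[C-:9]#[N+:8][CH2:1]C(OC)OC` before any energy is known? C1 is a methylene carbon. On one side it carries N8 of the isocyanide group, with its formal positive charge, and N8 is triple-bonded to the terminal C9, with its formal negative charge. On the other side C1 is joined to the acetal carbon, which bears two methoxy groups. In the product `COC([CH2:1][C:9]#[N:8])OC`, C1 is bonded to C9: C1-C9 forms and C1-N8 breaks.

What should such a shift cost? The forecaster pictured C1 bridging N8 and C9 in a single unimolecular shift. It reasoned that a strong carbon-nitrogen bond would have to weaken ahead of the new bond. It argued that a primary carbon would stabilise carbocation-like character poorly. It expected the two acetal oxygens to raise the barrier slightly through their inductive pull. The forecaster judged that the nitrile would be the more stable side, free of the formal charges on C9 and N8. It assumed that the acetal would have small influence on that difference.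

Before any figure can be trusted, its terms have to be fixed: unless something else is named, an energy here is an electronic energy at ωB97M-V/def2-TZVP on geometries from B3LYP-D3(BJ)/def2-SVP in the gas phase, and a barrier is counted from the reactant at its lowest located minimum. The calculation arrives at a barrier of 38.2 kcal/mol in electronic energy above the reactant at its lowest located minimum at ωB97M-V/def2-TZVP//B3LYP-D3(BJ)/def2-SVP in the gas phase. The blind forecast of 38.0 kcal/mol for the barrier in electronic energy above the reactant at its lowest located minimum at ωB97M-V/def2-TZVP//B3LYP-D3(BJ)/def2-SVP in the gas phase came out 0.2 kcal/mol too low, which counts as a hit.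

And the two ends of the step? The computed figure is a -20.9 kcal/mol reaction energy in electronic energy between the separate, relaxed molecules of the two sides at ωB97M-V/def2-TZVP//B3LYP-D3(BJ)/def2-SVP in the gas phase. The blind forecast of -22.0 kcal/mol for the reaction energy in electronic energy between the separate, relaxed molecules of the two sides at ωB97M-V/def2-TZVP//B3LYP-D3(BJ)/def2-SVP in the gas phase came out 1.1 kcal/mol too low, which counts as a hit.

Is the bare electronic energy the right quantity to quote? Zero-point energy is the vibrational energy that a molecule keeps even in its lowest state. With that term the saddle point stands at a barrier of 36.4 kcal/mol in electronic energy with zero-point energy above the reactant at its lowest located minimum at ωB97M-V/def2-TZVP//B3LYP-D3(BJ)/def2-SVP in the gas phase. Enthalpy gives a barrier of 36.4 kcal/mol in enthalpy above the reactant at its lowest located minimum at ωB97M-V/def2-TZVP//B3LYP-D3(BJ)/def2-SVP in the gas phase. The free energy comes to a barrier of 36.5 kcal/mol in free energy (harmonic, 1 atm) above the reactant at its lowest located minimum at ωB97M-V/def2-TZVP//B3LYP-D3(BJ)/def2-SVP in the gas phase.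

What do the standard state and the low modes do to that? The change of standard state gives a barrier of 36.5 kcal/mol in free energy (harmonic, 1 M) above the reactant at its lowest located minimum at ωB97M-V/def2-TZVP//B3LYP-D3(BJ)/def2-SVP in the gas phase. The Grimme treatment gives a barrier of 36.5 kcal/mol in free energy (low modes after Grimme, 1 atm) above the reactant at its lowest located minimum at ωB97M-V/def2-TZVP//B3LYP-D3(BJ)/def2-SVP in the gas phase. With both changes in place, the figure is a barrier of 36.5 kcal/mol in free energy (low modes after Grimme, 1 M) above the reactant at its lowest located minimum at ωB97M-V/def2-TZVP//B3LYP-D3(BJ)/def2-SVP in the gas phase.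

One question remains: what does the method itself contribute on unchanged geometries? With the saddle point and the minima on both sides kept as optimised at B3LYP-D3(BJ)/def2-SVP, the barrier in electronic energy above the reactant at its lowest located minimum in the gas phase comes to 44.0 kcal/mol at B3LYP-D3(BJ)/def2-SVP, 40.7 kcal/mol at B3LYP/6-31G(d), 40.4 kcal/mol at ωB97X-D/6-311+G(d,p) and 38.2 kcal/mol at ωB97M-V/def2-TZVP. Set against B3LYP-D3(BJ)/def2-SVP, B3LYP/6-31G(d)//B3LYP-D3(BJ)/def2-SVP lowers the barrier, counted from the reactant at its lowest located minimum, by 3.3 kcal/mol, both in electronic energy in the gas phase. Set against B3LYP-D3(BJ)/def2-SVP, ωB97X-D/6-311+G(d,p)//B3LYP-D3(BJ)/def2-SVP lowers the barrier, counted from the reactant at its lowest located minimum, by 3.6 kcal/mol, both in electronic energy in the gas phase.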